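`[cH:8]1[cH:7][cH:5][n:1][n:9][cH:10]1.CO/[CH:3]=[CH:11]/[N+](=O)[O-]>>CO[C@H:3]1[C@@H:5]2[CH:7]=[CH:8][C@@H:10]([N:9]=[N:1]2)[C@@H:11]1[N+](=O)[O-]`

`[cH:8]1[cH:7][cH:5][n:1][n:9][cH:10]1.CC(C)/[CH:3]=[CH:11]/[N+](=O)[O-]>>CC(C)[C@H:3]1[C@@H:5]2[CH:7]=[CH:8][C@@H:10]([N:9]=[N:1]2)[C@@H:11]1[N+](=O)[O-]`

The pair shown is made of two reactions of a single class: each time, from left to right as drawn, a Diels-Alder reaction of an azine with an alkene or allene.

The methoxy member and the isopropyl member share the same ring on the left-hand side: six atoms, with N1 and N9 bonded to each other, C5 on N1, C10 on N9, and C7 and C8 linking C5 to C10. The partner in both is an alkene, C3 double-bonded to C11, with a nitro group on C11. On the right-hand side each member has one bridged bicyclic molecule, with C5 and C10 as bridgeheads joined by three two-atom bridges: N1-N9, C7-C8 and C3-C11. Two new bonds appear in both members: C5-C3 forms and C10-C11 forms. C3-C11 drops to a single bond. Around the ring, C5-N1, N9-C10, C7-C5 and C8-C10 each drop to a single bond, while N1-N9 and C8-C7 each rise to a double bond. The one change from member to member is the group on C3: a methoxy group, bonded through its oxygen, in the methoxy member, and an isopropyl group, bonded through carbon, in the isopropyl member. On the left-hand side that group stands on an alkene carbon. On the right-hand side it stands on the same atom, now a ring carbon bonded to C5 and C11. On both sides, then, the group stands directly on an atom whose bonds change, and next to C11.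

Neither the kind of energy nor the medium changes: each number is an electronic reaction energy in the gas phase; both reaction energies are defined alike: the difference between the separate, relaxed molecules of the two sides, with the left-hand side subtracted; reaction energies are ranked with their signs, the more negative being the lower, and not ranked at 1.0 kcal/mol or less apart; the same structures, those optimised at B3LYP-D3(BJ)/def2-SVP, are used at both levels.

At B3LYP/def2-SVP the reaction energy of the methoxy member is 7.9 kcal/mol and that of the isopropyl member 3.9 kcal/mol; the two differ by 4.0 kcal/mol, with the isopropyl member the lower.

The methoxy member's reaction energy at B3LYP-D3(BJ)/def2-SVP amounts to -1.1 kcal/mol, the isopropyl member's to -7.7 kcal/mol; the two differ by 6.6 kcal/mol, with the isopropyl member the lower.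

On paper, the isopropyl member's reaction forwards and the methoxy member's backwards add up to an exchange, whose energy is the isopropyl member's reaction energy less the methoxy member's.

On going from B3LYP/def2-SVP to B3LYP-D3(BJ)/def2-SVP the reaction energy of the methoxy member shifts by -9.0 kcal/mol, the one of the isopropyl member by -11.6 kcal/mol: the difference goes from -4.0 kcal/mol to -6.6 kcal/mol, a change of 2.6 kcal/mol.

The count for this class covers 319 pairs built from 277 reactions: signs aside, the median is 10.3 kcal/mol for a reaction energy's shift and 1.0 kcal/mol for a difference's change, and 2.0 kcal/mol bounds the change in eight pairs out of ten; a lower member is named at B3LYP/def2-SVP in 261 pairs; at B3LYP-D3(BJ)/def2-SVP that member stays lower in 209, gives way in 1, and the call is too close in 51; this pair is one of the pairs counted for the class.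

If a pair is a new one of this class, carry the difference at B3LYP/def2-SVP over unchanged; eight times out of ten the difference at B3LYP-D3(BJ)/def2-SVP lies within 2.0 kcal/mol of that; in 209 of the 261 ranked pairs the lower member stays the same; a difference changes by 1.0 kcal/mol in the median, a reaction energy on its own shifts by 10.3 kcal/mol: at least twice as much; the accuracy of either level is not what these counts test.

Carried over unchanged, this pair's difference would be off by 2.6 kcal/mol, outside the 2.0 kcal/mol allowed; and the isopropyl member keeps the lower reaction energy from B3LYP/def2-SVP to B3LYP-D3(BJ)/def2-SVP.

How often such an estimate holds was counted on some computed cases of the class; for further cases it may hold less often.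

The reaction energy is better taken from ωB97M-V/def2-TZVP, which on the same geometries gives -7.0 kcal/mol for the methoxy member.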